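At the reactant end of the path, each partner still has the bonds it is drawn with. In `[CH3:9][OH:4]`, carbon C9 bears H9 and oxygen O4 bears H4, and C9 and O4 are joined by a single bond. In `C/[N:7]=[CH:5]/CCC#N`, N7 and C5 are joined by a double bond; N7 carries a methyl group, and C5 carries one hydrogen and a chain of two methylene groups that ends in a cyano group. The reaction as drawn is `[CH3:9][OH:4].C/[N:7]=[CH:5]/CCC#N>>[CH2:9]=[O:4].C[NH:7][CH2:5]CCC#N`, with the cyano group on both sides.

As drawn, from left to right, this step is an uncatalysed transfer of two hydrogens from an alcohol to an imine.

Comparing the two sides of the drawing settles what has to happen to the bonds. Two bonds form, H9-C5 and H4-N7, and two break, H9-C9 and O4-H4. C9-O4 rises to a double bond, and C5-N7 drops to a single bond. H9 thus moves from carbon to carbon and H4 from oxygen to nitrogen. In the calculation, the path has a single stage. The drawing leaves open how high that path climbs and where its transition state lies.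

Any energy on the way needs a convention: what follows is electronic energy at B3LYP-D3(BJ)/def2-SVP in the gas phase wherever nothing else is named, with each barrier counted from the complex of the two partners. Any statement on the bonds needs one as well: bond orders are Wiberg bond orders in the IAO basis and charges are IAO charges.

H9 and H4 are the atoms to watch, with C9 and O4 as the atoms they leave and C5 and N7 as the atoms they reach. In the calculation, 4% into the stretch of the path in which the bonds change, the electronic energy at B3LYP-D3(BJ)/def2-SVP in the gas phase stands at 15.7 kcal/mol above the complex of the two partners; H9-C5 is 1.94 Å long (bond order 0.05), H4-N7 is 1.59 Å long (0.16), H9-C9 is 1.11 Å long (0.90), O4-H4 is 0.99 Å long (0.71).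

Where does the transition state lie? The transition state comes at 45% of the stretch of the path in which the bonds change.

Which lengths and bond orders do H9-C5, H4-N7, H9-C9 and O4-H4 have at that point? 45% into the stretch of the path in which the bonds change, the electronic energy at B3LYP-D3(BJ)/def2-SVP in the gas phase stands at 33.1 kcal/mol above the complex of the two partners; H9-C5 is 1.55 Å long (bond order 0.32), H4-N7 is 1.12 Å long (0.63), H9-C9 is 1.28 Å long (0.60), O4-H4 is 1.40 Å long (0.26).

How far have the four bonds come at that point, taken as a group? The four forming and breaking bonds have made 51% of their change in bond order at the transition state, on average: by that measure (under 40% early, over 60% late) it is central; where it lies on the way, in per cent of the stretch, is another measure.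

What barrier does the calculation assign to this transition state? The climb comes out as a 33.1 kcal/mol barrier in electronic energy above the complex of the two partners at B3LYP-D3(BJ)/def2-SVP in the gas phase. Beside it stands a 38.4 kcal/mol barrier in electronic energy above the complex of the two partners at ωB97M-V/def2-TZVP//B3LYP-D3(BJ)/def2-SVP in the gas phase.

Next the atoms to look at are C5 and N7, the atoms that receive H9 and H4. On the computed path, 75% into the stretch of the path in which the bonds change, the electronic energy at B3LYP-D3(BJ)/def2-SVP in the gas phase stands at 19.0 kcal/mol above the complex of the two partners; H9-C5 is 1.15 Å long (bond order 0.79), H4-N7 is 1.02 Å long (0.82), H9-C9 is 1.71 Å long (0.13), O4-H4 is 1.67 Å long (0.08). The point at 75% of that stretch is not the path's end: its energy stands 12.1 kcal/mol above the minimum at the product end of the path. The calculation closes with a reaction energy in electronic energy between the minima at the two ends of the path at B3LYP-D3(BJ)/def2-SVP in the gas phase that comes to 6.9 kcal/mol.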